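`CO[c:7]1o[cH:4][cH:1][cH:2]1.c1cc(C[CH:8]=[O:9])co1`

Both reactions start from the same ring, `CO[c:7]1[cH:2][cH:1][cH:4]o1`. It bears the methoxy group on C7, and C7 and C4 are the two carbons bonded to the ring oxygen. The other partner is an aldehyde whose carbonyl carbon C8 carries a methylene group, and on that methylene hangs a furan ring. The 3-furyl member is drawn in full as `CO[c:7]1o[cH:4][cH:1][cH:2]1.c1cc(C[CH:8]=[O:9])co1>>CO[C@:7]12O[C@H:4]([CH:1]=[CH:2]1)[C@H:8](Cc1ccoc1)[O:9]2`, and the 2-furyl member has `[O:9]=[CH:8]Cc1ccco1` as its aldehyde. C4-C8 forms and C7-O9 forms, while C1-C2 rises to a double bond and C8-O9 drops to a single bond.

What differs between the two? Only the carbon by which the furan ring is tied to the methylene. In the 2-furyl member that carbon is bonded to the ring oxygen, and in the 3-furyl member another carbon stands between them. The changed ring sits on no reacting atom and next to none, with the methylene between it and C8.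

How much should that matter? The forecaster expected the 2-furyl ring to withdraw slightly more strongly than the 3-furyl ring, which would leave its aldehyde marginally more electrophilic. That pull would have to pass through a saturated carbon, and the forecaster judged that this would damp it heavily. The forecaster concluded that the two barriers would lie about level, with a slight lean toward the 2-furyl member.

The setting, unless another is named: electronic energy, ωB97M-V/def2-TZVP//B3LYP-D3(BJ)/def2-SVP, the gas phase, with a barrier measured from the separated molecules. The blind forecast that the two barriers would come out about the same does not hold: the barrier in electronic energy above the separated molecules at ωB97M-V/def2-TZVP//B3LYP-D3(BJ)/def2-SVP in the gas phase for the 3-furyl member, 13.8 kcal/mol, is higher than that for the 2-furyl member, 12.0 kcal/mol. Now the size of the gap. The blind forecast of 0.4 kcal/mol for the gap between the two barriers in electronic energy above the separated molecules at ωB97M-V/def2-TZVP//B3LYP-D3(BJ)/def2-SVP in the gas phase came out 1.4 kcal/mol too small. In the calculation, the barrier in electronic energy above the separated molecules at ωB97M-V/def2-TZVP//B3LYP-D3(BJ)/def2-SVP in the gas phase of the 3-furyl member lies 1.8 kcal/mol above that of the 2-furyl member.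

How do the bonds stand at each transition state? At each one the reacting atoms form a ring of six atoms, endo. The charges are IAO charges and the bond orders are of Wiberg's kind, in the IAO basis, at B3LYP-D3(BJ)/def2-SVP. The methylene with the changed ring hangs on C8, and the bond to ask about is C4-C8, then C7-O9. At the transition state of the 3-furyl member, C4-C8 is further along than C7-O9. At the transition state of the 2-furyl member, C4-C8 is further along than C7-O9. On the position along the path, the transition state is central in both members. Set side by side, the two members are about the same in the C4-C8 distance, the C7-O9 distance, the charge on C4, the charge on C7, the charge on C8 and the charge on O9, all at the transition state.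

Where does the step end? The products are `CO[C@@]12C=C[C@@H](O1)[C@H](Cc1ccoc1)O2` for the 3-furyl member and `CO[C@]12C=C[C@H](O1)[C@@H](Cc1ccco1)O2` for the 2-furyl member. The reaction energy in electronic energy between the separate, relaxed molecules of the two sides at ωB97M-V/def2-TZVP//B3LYP-D3(BJ)/def2-SVP in the gas phase for the 2-furyl member, -8.5 kcal/mol, is lower than that for the 3-furyl member, -7.0 kcal/mol.

One further pair of barriers remains. The barrier in electronic energy above the separated molecules at B3LYP-D3(BJ)/def2-SVP in the gas phase for the 2-furyl member, 9.9 kcal/mol, is lower than that for the 3-furyl member, 11.3 kcal/mol.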